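Here is what we have on the board: `CC1=C(/[CH:5]=[CH:8]/C(=O)/C=C/c2csc3ccccc23)C(C)(C)CC[C@@H]1O.o1[cH:4][cH:1][cH:2][cH:3]1>>CC1=C([C@H:5]2[C@H:8](C(=O)/C=C/c3csc4ccccc34)[C@H:3]3O[C@@H:4]2[CH:1]=[CH:2]3)C(C)(C)CC[C@@H]1O`. Let us look at what sits on the reacting atoms. C5 carries a six-membered ring through one of that ring's alkene carbons, and next to this carbon stand a carbon with a methyl group and a carbon with two methyl groups. C8 carries the ketone carbonyl, and beyond the carbonyl lies a second carbon-carbon double bond that bears a benzothiophene ring. In the furan, C4 and C3 are the two carbons bonded to the oxygen, C4 is bonded to C1, and C3 is bonded to C2. Across the drawing, C5-C4 and C8-C3 form, C5-C8 becomes single, and C1-C2 turns into a double bond. In the product, the furan oxygen bridges C4 and C3.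

Read left to right, the step is a Diels-Alder reaction.

What can we reason from the drawing? The forecaster was given the structures, the bonds that change, the method and what was asked, but no number. The forecaster reasoned that furan would be a poor diene because reaction would sacrifice the stabilisation of its ring. The forecaster reasoned that the ketone should polarise the alkene and make C5 its electrophilic end. It reasoned that electron flow from the furan would favour bonding at C5, with C5-C4 shorter than C8-C3. The forecaster judged that the ring on C5 would hinder approach to that carbon and would weaken the polarisation by donating electron density, so it expected only a moderate difference between the two forming bonds. It expected the substituent on C5 to raise the barrier above that of a simple enone. The origin of coordinates and energies is OrbMol v2 (a neural network potential). The potential was trained to match ωB97M-V with def2-TZVPD. Energies and geometries both carry a correction from a small network taught on like steps at the potential's target DFT level.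

Now we turn to the saddle point. The calculation finds C5-C4 measuring 2.03 Å and C8-C3 at 2.19 Å at the transition state. The guess of 2.10 Å for C5-C4 ended up 0.07 Å too long. The forecast of 2.35 Å for C8-C3 lay 0.16 Å too long.

GFN2-xTB supplied charges and Wiberg bond orders. The two new bonds show C5-C4 with a bond order of 0.42 in the transition state and C8-C3 with a bond order of 0.31. On the alkene of the substrate we read C5-C8 with a bond order of 1.36. Around the furan ring we have C4-C1 with a bond order of 1.28, C1-C2 with a bond order of 1.56 and C2-C3 with a bond order of 1.32.

What is the barrier? The measure is gas-phase electronic energy, from the isolated molecules. For this step we find an activation barrier of 21.4 kcal/mol. The blind forecast of 18.0 kcal/mol for the barrier proved 3.4 kcal/mol too low. A single initial conformer lies behind the barrier.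

And where do the two sides stand? We write down a reaction energy that comes to -7.4 kcal/mol between the isolated, relaxed molecules of the two sides. The carbonyl group on the alkene lies under the diene (endo), and the other approach is not told here.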